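Read from left to right, the drawn step joins two molecules into one ring: `C/[N+:4]([CH2-:8])=[CH:9]\[C:3](C)=[O:5].C[C:2]#[C:7]c1ncco1>>C[N:4]1[CH2:8][C:7](c2ncco2)=[C:2](C)[C@H:9]1[C:3](C)=[O:5]`. Partner A is `[CH2-:8]/[N+:4](C)=[CH:9]/[C:3](C)=[O:5]`, which bears C3, N4, O5, C8 and C9, and partner B is `C[C:2]#[C:7]c1ncco1`, which bears C2 and C7. In partner A, C8 is a bare methylene end with the formal negative charge, and it sits on N4, which has the formal positive charge and a methyl group. The other end, C9, bears a hydrogen and an acetyl group built from C3, O5 and a methyl group. In partner B, the triple bond C2-C7 has a methyl group on C2 and an oxazole ring on C7.

The step drawn here, read from left to right, is a 1,3-dipolar cycloaddition of an azomethine ylide to an alkyne.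

What has to change? Two bonds must form, C9-C2 and C8-C7. The product is a five-membered ring with one nitrogen in it. C2-C7 goes from a triple bond to the double bond of that ring, and N4-C9 goes from a double bond to a single bond.

Which new bond should come along faster? From the structures the forecaster expected C8 to be the more nucleophilic end, on the premise that it carries most of the negative charge, but this is probably mistaken, since more of that charge should lie on C9 and O5. In line with that premise, the forecaster reasoned that the acetyl group should pull charge toward its oxygen and leave C9 less nucleophilic. It thought that C7 should suit C8 because the oxazole ring could accept electron density, but this reasoning is mistaken: an acceptor ring on C7 makes the far carbon, C2, the electrophilic one. The forecaster concluded that C8-C7 should run ahead of C9-C2, with C8-C7 short and C9-C2 clearly longer.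

What should the climb cost? The forecaster judged that the heteroaryl group should activate the alkyne only moderately. It expected a reactive dipole with a small methyl group on nitrogen.

How long are the new bonds at the saddle point? The optimised structure, with a single imaginary frequency of 276i cm-1, has 2.54 Å for C9-C2 and 2.30 Å for C8-C7 at the transition state. The forecast of 2.50 Å for C9-C2 is 0.04 Å shorter than the calculated value and counts as a hit. The forecast of 2.22 Å for C8-C7 is 0.08 Å shorter than the calculated value and counts as a hit.

How far has each bond come? The bond orders are of Wiberg's kind, in the IAO basis and the charges are IAO charges, at B3LYP-D3(BJ)/def2-SVP. In the calculation, C9-C2 has made 20% of its change in bond order at the transition state, and C8-C7 has made 25% of its change in bond order. On the matter of the sequence, the blind forecast that C8-C7 would be further along than C9-C2 at the transition state has the numbers leaning in its favour: they put C8-C7 ahead, though not by enough on every measure for a firm call. On average the two forming bonds stand at 23% of their change in bond order at the transition state, and the transition state is early.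

Which way has charge moved between the two molecules by this point? Partner A has given up 0.13 e of charge at the transition state, and partner B has taken up 0.13 e of charge at the transition state. The orbitals of the separate partners can be set beside this: the gap from the HOMO of partner A to the LUMO of partner B at B3LYP-D3(BJ)/def2-SVP, 4.2 eV, is smaller than the gap from the HOMO of partner B to the LUMO of partner A at B3LYP-D3(BJ)/def2-SVP, 5.0 eV.

Does the path pause anywhere on the way to the ring? The path runs in one stage.

How high is the climb? For the energies, the setting, unless another is named: electronic energy with zero-point energy, ωB97M-V/def2-TZVP//B3LYP-D3(BJ)/def2-SVP, the gas phase, with a barrier measured from the complex of the two partners. The calculation gives a 10.5 kcal/mol barrier above the complex of the two partners, in electronic energy with zero-point energy at ωB97M-V/def2-TZVP//B3LYP-D3(BJ)/def2-SVP in the gas phase. The blind forecast of 13.0 kcal/mol for the barrier in electronic energy with zero-point energy above the complex of the two partners at ωB97M-V/def2-TZVP//B3LYP-D3(BJ)/def2-SVP in the gas phase lies 2.5 kcal/mol over the calculated value.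

Where does the step end? The ring closes with a reaction energy of -61.1 kcal/mol between the minima at the two ends of the path, in electronic energy with zero-point energy at ωB97M-V/def2-TZVP//B3LYP-D3(BJ)/def2-SVP in the gas phase.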